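`C[C:4](=[O:6])/[C:5](C)=[N:7]/O`

The bonds first. N7-O6 forms, and that is the only new link the drawing asks for. No drawn bond between the reacting atoms is cut outright; the others are reshuffled. Here is the whole change as drawn: `C[C:4](=[O:6])/[C:5](C)=[N:7]/O>>C[c:4]1[o:6][n:7](O)[c:5]1C`.

The starting material `C[C:4](=[O:6])/[C:5](C)=[N:7]/O` is an open chain. The ketone carbon C4 carries its oxygen O6 and a methyl group. Next to it stands C5, with a second methyl group and a double bond to N7, and N7 carries a hydroxyl group. So O6, C4, C5 and N7 lie along one chain, with O6 at one end and N7 at the other. Joining these two ends gives the product `C[c:4]1[o:6][n:7](O)[c:5]1C`, in which all four atoms belong to a single ring and N7 keeps its hydroxyl group. At the saddle point the reacting atoms form a ring of four atoms.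

For somebody who wants to make things, the questions are plain ones. How high is the climb to that saddle point? Where does the product end of the path lie against the open chain? And how much does the barrier move when the same structures are handed to another level?

One convention before any energy: energies are given in electronic energy at B3LYP-D3(BJ)/def2-SVP in the gas phase, unless something else is named, and a barrier is counted from the minimum at the reactant end of the path. The saddle point and the minima on both sides were optimised at B3LYP-D3(BJ)/def2-SVP, and every other level named below is a single point on those structures.

For the climb, the calculation gives a barrier of 63.0 kcal/mol in electronic energy above the minimum at the reactant end of the path at B3LYP-D3(BJ)/def2-SVP in the gas phase. For the product end it gives a reaction energy in electronic energy between the minima at the two ends of the path at B3LYP-D3(BJ)/def2-SVP in the gas phase that comes to 57.8 kcal/mol.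

Now to the closest relative among the other levels. The calculation then gives a barrier of 62.2 kcal/mol in electronic energy above the minimum at the reactant end of the path at B3LYP/def2-SVP//B3LYP-D3(BJ)/def2-SVP in the gas phase. Seen from the other side, at B3LYP-D3(BJ)/def2-SVP, in electronic energy, the D3(BJ) dispersion term moves the barrier, counted from the minimum at the reactant end of the path, by 0.8 kcal/mol, which counts as about the same. The product end comes with a reaction energy in electronic energy between the minima at the two ends of the path at B3LYP/def2-SVP//B3LYP-D3(BJ)/def2-SVP in the gas phase that comes to 56.8 kcal/mol.

Next comes the first of the two levels with the other basis set. Here the calculation gives a barrier of 66.8 kcal/mol in electronic energy above the minimum at the reactant end of the path at M06-2X/def2-TZVP//B3LYP-D3(BJ)/def2-SVP in the gas phase. As for the shift, set against B3LYP-D3(BJ)/def2-SVP, M06-2X/def2-TZVP//B3LYP-D3(BJ)/def2-SVP raises the barrier, counted from the minimum at the reactant end of the path, by 3.8 kcal/mol, both in electronic energy in the gas phase. Alongside stands a reaction energy in electronic energy between the minima at the two ends of the path at M06-2X/def2-TZVP//B3LYP-D3(BJ)/def2-SVP in the gas phase that comes to 55.4 kcal/mol.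

What does the remaining level make of the same saddle point? The calculation gives a barrier of 63.9 kcal/mol in electronic energy above the minimum at the reactant end of the path at ωB97M-V/def2-TZVP//B3LYP-D3(BJ)/def2-SVP in the gas phase. For the two ends of the path it gives a reaction energy in electronic energy between the minima at the two ends of the path at ωB97M-V/def2-TZVP//B3LYP-D3(BJ)/def2-SVP in the gas phase that comes to 54.3 kcal/mol. As for the shift of the barrier, set against B3LYP-D3(BJ)/def2-SVP, ωB97M-V/def2-TZVP//B3LYP-D3(BJ)/def2-SVP moves the barrier, counted from the minimum at the reactant end of the path, by 0.9 kcal/mol, which counts as about the same, both in electronic energy in the gas phase.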